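The forecaster could see the structures, the bonds that change, the level and the medium, and could see no number of the calculation. The step as drawn is `O=c1o[c:4](-c2ccccc2)[cH:9][cH:6][cH:2]1.C[C:8]#[CH:5]>>C[C:8]1=[CH:5][C@:4]2(c3ccccc3)OC(=O)[C@H:2]1[CH:6]=[CH:9]2`. The step drawn here, read from left to right, is a Diels-Alder reaction of a 2-pyrone with an alkyne. Partner A is `O=c1[cH:2][cH:6][cH:9][c:4](-c2ccccc2)o1`, which bears C2, C4, C6 and C9, and partner B is `[CH:5]#[C:8]C`, which bears C5 and C8.

Partner A is a six-membered ring of five carbons and one oxygen. Around the ring run the carbonyl carbon, C2, C6, C9, C4 and the ring oxygen, and C4 also bears the phenyl group. Partner B has a hydrogen on C5 and a methyl group on C8. Two bonds form, C2-C8 and C4-C5. In the product C2 and C4 are linked by three bridges: the lactone bridge, the bridge through C6 and C9, and the bridge through C8 and C5. C6-C9 gains double-bond character, while C2-C6 and C9-C4 each drop to a single bond. C5 and C8 end up joined by a double bond.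

The forecaster reasoned that the ester group in the ring would make the pyrone an electron-poor diene. It reasoned that partner B would be an unactivated alkyne. Its linear carbons would have to bend, and that should cost energy. Loss of ring stabilization should add to that cost, and the entropy lost on bringing the two molecules together should add to it as well. The forecaster concluded that these costs together would set the barrier.

For the two new bonds, the forecaster thought C4 would be the more electrophilic end of the diene because it carries the oxygen and the phenyl group. It reasoned that C5 would be the more nucleophilic end of partner B. C4-C5 was expected to be the shorter of the two forming bonds, and C2-C8 should be somewhat longer. The forecaster expected a transition state sitting centrally between reactants and product.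

What follows is free energy (low modes after Grimme, 1 M) at PBE0-D3(BJ)/def2-SVP on geometries from B3LYP-D3(BJ)/def2-SVP in the gas phase wherever nothing else is named, with each barrier counted from the separated molecules. The path has a single stage, and the saddle point has a single imaginary frequency of 522i cm-1. Reaching that saddle point takes a barrier of 29.6 kcal/mol in free energy (low modes after Grimme, 1 M) above the separated molecules at PBE0-D3(BJ)/def2-SVP//B3LYP-D3(BJ)/def2-SVP in the gas phase. The blind forecast of 39.0 kcal/mol for the barrier in free energy (low modes after Grimme, 1 M) above the separated molecules at PBE0-D3(BJ)/def2-SVP//B3LYP-D3(BJ)/def2-SVP in the gas phase lies 9.4 kcal/mol over the calculated value. For the whole step the calculation gives a -26.2 kcal/mol reaction energy in free energy (low modes after Grimme, 1 M) between the separate, relaxed molecules of the two sides at PBE0-D3(BJ)/def2-SVP//B3LYP-D3(BJ)/def2-SVP in the gas phase. Turning to the frontier orbitals of the two partners, the gap from the HOMO of partner B to the LUMO of partner A at B3LYP-D3(BJ)/def2-SVP, 5.1 eV, is smaller than the gap from the HOMO of partner A to the LUMO of partner B at B3LYP-D3(BJ)/def2-SVP, 7.5 eV.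

Now the geometry of the saddle point. Take C2-C8: the optimised structure has C2-C8 at 2.23 Å at the transition state. The forecast of 2.32 Å for C2-C8 is 0.09 Å longer than the calculated value and counts as a hit. The other forming bond appears as C4-C5 at 2.16 Å. The forecast of 2.18 Å for C4-C5 is 0.02 Å longer than the calculated value and counts as a hit. The path ends with C2-C8 at 1.53 Å at the product end of the path and C4-C5 at 1.53 Å.

Charges are IAO charges and bond orders are Wiberg bond orders in the IAO basis, at B3LYP-D3(BJ)/def2-SVP. The bond order of C2-C8 at the transition state, 0.33, and that of C4-C5, 0.37, are about the same. Within the ring of partner A, the computed structure has a C6-C9 bond order of 1.50 at the transition state, a C2-C6 bond order of 1.37 and a C9-C4 bond order of 1.30. Partner B contributes a C8-C5 bond order of 2.41. Electron flow between the partners is given by two matching figures: partner B has given up 0.03 e of charge at the transition state, and partner A has taken up 0.03 e of charge at the transition state. The motion across the saddle point is shared between the new bonds: C2-C8 makes up 51% of the stretching of the two forming bonds in the imaginary mode, and C4-C5 makes up 49% of the stretching of the two forming bonds in the imaginary mode. C2-C8 has covered 34% of the way to its product bond order at the transition state, and C4-C5 has covered 38% of the way to its product bond order. The two forming bonds have made 36% of their change in bond order on average. The blind forecast that the transition state would be central does not hold: this is an early transition state.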